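`C1C[N+:4]([O-:8])=[CH:3]C1.FC(F)[C:2](C(F)(F)F)=[O:9]`

The bonds to be made and broken lie among C3, N4, O8, C2 and O9 in `C1C[N+:4]([O-:8])=[CH:3]C1.FC(F)[C:2](C(F)(F)F)=[O:9]>>FC(F)[C@@:2]1(C(F)(F)F)[O:8][N:4]2CCC[C@@H:3]2[O:9]1`. As drawn, from left to right, this step is a 1,3-dipolar cycloaddition of a nitrone to a carbonyl group.

On the left stands the nitrone, a five-membered ring of N4, C3 and three methylene carbons. N4 carries a formal positive charge and O8, bonded to it, a formal negative one. N4 is double-bonded to C3, a ring carbon with one hydrogen. The partner is a ketone: C2 is double-bonded to O9, and it bears a difluoromethyl group and a trifluoromethyl group.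

Two new bonds are needed. C3-O9 forms, joining the ring carbon of the nitrone to the ketone oxygen. O8-C2 forms, joining the nitrone oxygen to the ketone carbon. C3-N4 drops to a single bond, and O9-C2 drops to a single bond. The formal charges on N4 and O8 are gone on the right.

The product is one neutral bicyclic molecule. Its new five-membered ring runs C2, O8, N4, C3, O9 and closes at C2. This ring shares C3-N4 with the original ring, which is now saturated. C3 carries O9, N4, a ring methylene and its hydrogen. C2 carries O8, O9 and the two fluorinated groups. Both carbons are drawn as stereocentres, each with a defined configuration.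

The geometries come from B3LYP-D3(BJ)/def2-SVP and stay the same at both levels; the energies are electronic, in the gas phase; a reaction energy is the difference between the separate, relaxed molecules of the two sides. From B3LYP-D3(BJ)/def2-SVP to ωB97M-V/def2-TZVP this step's reaction energy goes from -28.7 kcal/mol to -32.2 kcal/mol, a shift of -3.5 kcal/mol. For this class (36 counted steps), the median shift is -4.2 kcal/mol, with eight of ten between -6.9 kcal/mol and -3.0 kcal/mol; among those counted, this step lies inside that span. For a further step of this class, the reaction energy at ωB97M-V/def2-TZVP is estimated as the one at B3LYP-D3(BJ)/def2-SVP less 4.2 kcal/mol, with a margin of 2.7 kcal/mol, that span's farthest reach from its median; that margin is on the change of level alone. For this step the rule yields -28.7 kcal/mol less 4.2 kcal/mol, that is -32.9 kcal/mol, against -32.2 kcal/mol at ωB97M-V/def2-TZVP, 0.7 kcal/mol away, inside the margin.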